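What does it take for this ring to give up carbon dioxide, and what does the top of the climb look like?

Let us begin with what the forecaster could see, and what not. It saw the drawn structures, the bonds that change, the level and the medium; it saw no number of the calculation. You and I can stand where it stood, and here is the step as drawn: `COC(=O)[C:8]1=[C:4](c2ccccc2F)[CH2:3][O:9][C:5](=O)[CH2:7]1>>COC(=O)[C:8]([C:4](c1ccccc1F)=[CH2:3])=[CH2:7].O=[C:5]=[O:9]`.

The step drawn here, read from left to right, is a retro-hetero-Diels-Alder loss of carbon dioxide from a 3,6-dihydro-2-pyranone to a diene.

Read the left side slowly. The reactant is a six-membered ring. Going round it, C8 carries the methyl ester group and is double-bonded to C4, and C4 carries the fluorophenyl group. C3 is a methylene joined to C4 and to the ring oxygen O9. O9 is joined to the carbonyl carbon C5, C5 is joined to the methylene C7, and C7 is bonded to C8.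

Now read the right side. C5 and O9 leave as carbon dioxide, and a chain of four carbons stays behind, C7, C8, C4 and C3, with a methylene at each end. So two bonds break, C7-C5 and C3-O9. C7-C8 rises to a double bond, C4-C3 rises to a double bond, C8-C4 drops to a single bond, and O9-C5 rises to a double bond in the carbon dioxide.

From these structures the forecaster reasoned that such a loss of carbon dioxide should be thermally accessible yet demand heat. It expected a barrier in keeping with that demand. It judged that the products would lie close to the reactant in energy. The forecaster inferred that the transition state should stand roughly midway along the path. It expected both breaking bonds to be clearly stretched at the top. The forecaster guessed that C7-C5 would be the longer of the two.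

Now let us walk the path with the calculation. What follows is electronic energy at ωB97M-V/def2-TZVP on geometries from B3LYP-D3(BJ)/def2-SVP in the gas phase wherever nothing else is named, with each barrier counted from the reactant at its lowest located minimum. The top of the path is a saddle point with a single imaginary frequency of 592i cm-1. How high is it? The climb comes out as a barrier in electronic energy above the reactant at its lowest located minimum at ωB97M-V/def2-TZVP//B3LYP-D3(BJ)/def2-SVP in the gas phase that comes to 50.5 kcal/mol. The blind forecast of 36.0 kcal/mol for the barrier in electronic energy above the reactant at its lowest located minimum at ωB97M-V/def2-TZVP//B3LYP-D3(BJ)/def2-SVP in the gas phase was 14.5 kcal/mol too low. The step as a whole comes with a reaction energy of 3.8 kcal/mol in electronic energy between the separate, relaxed molecules of the two sides at ωB97M-V/def2-TZVP//B3LYP-D3(BJ)/def2-SVP in the gas phase.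

Next, look at the ring at that saddle point, one breaking bond at a time. For the carbon-carbon bond, the optimised structures have C7-C5 measuring 1.52 Å at the reactant end of the path and C7-C5 measuring 1.79 Å at the transition state. The forecast of 2.30 Å for C7-C5 was 0.51 Å too long. The carbon-oxygen bond comes next, with C3-O9 measuring 1.42 Å at the reactant end of the path and C3-O9 measuring 2.17 Å at the transition state. The forecast of 2.10 Å for C3-O9 was 0.07 Å too short, which counts as a hit.

Lengths are one measure, and bond orders are another. By bond order is meant the Wiberg bond order in the IAO basis, by charge the IAO charge, at B3LYP-D3(BJ)/def2-SVP. The saddle point has C7-C5 with a bond order of 0.59 at the transition state and C3-O9 with a bond order of 0.29. Around the rest of the ring stand C7-C8 with a bond order of 1.30 and C4-C3 with a bond order of 1.47. The remaining two are O9-C5 with a bond order of 1.52 and C8-C4 with a bond order of 1.33.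

The departing pair of atoms is worth a look for charge as well. The ring oxygen has -0.33 e on O9 at the reactant end of the path and then -0.42 e on O9 at the transition state. The carbonyl carbon has 0.52 e on C5 at the reactant end of the path and then 0.54 e on C5 at the transition state.

That leaves the course of the path itself. The path runs in one stage. As for the two breaking bonds, C7-C5 has made 39% of its change in bond order at the transition state, and C3-O9 has made 70% of its change in bond order. The two breaking bonds have made 54% of their change in bond order on average. The blind forecast that the transition state would be central holds: this is a central transition state.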